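`Fc1ccc([N:9]=[N+:8]=[N-:5])cc1.O=C(C(F)(F)F)[CH:3]=[CH2:1]>>O=C(C(F)(F)F)[C@@H:3]1[N:9](c2ccc(F)cc2)[N:8]=[N:5][CH2:1]1`

`Fc1ccc([N:9]=[N+:8]=[N-:5])cc1.C[CH:3]=[CH2:1]>>C[C@H:3]1[N:9](c2ccc(F)cc2)[N:8]=[N:5][CH2:1]1`

The two reactions shown share their class: either one, taken from left to right as drawn, is a 1,3-dipolar cycloaddition of an azide to an alkene.

The trifluoroacetyl member and the methyl member have the same azide on the left-hand side: a chain of three nitrogens, N9, N8 and N5, with a para-fluorophenyl ring on N9, a formal positive charge on N8 and a formal negative charge on N5. The second molecule on that side is, in each member, an alkene whose double bond C3-C1 ends in the methylene carbon C1. The right-hand side of each member is one molecule, with a five-membered ring of N9, N8, N5, C1 and C3. Two bonds are new there: N9-C3 and N5-C1. N9-N8 drops to a single bond, and C3-C1 drops to a single bond; what is gone between these atoms is the double bond of the left-hand side, and no bond is cut through. The formal charges on N8 and N5 are gone as well. The one group that is changed is bound to C3. In the trifluoroacetyl member it is the trifluoroacetyl group, joined to C3 through its carbonyl carbon, which carries the oxygen and the trifluoromethyl group; in the methyl member it is a methyl group. C3 is an atom whose bonds change, so the group sits directly on such an atom, on the left-hand side and on the right-hand side alike.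

The structures of reactants and products were optimised once, in the gas phase, and both media use them; two reaction energies within 1.0 kcal/mol of each other are too close to call; otherwise the more negative one is named as the lower; both reaction energies are defined alike: the difference between the separate, relaxed molecules of the two sides, with the left-hand side subtracted; the level B3LYP-D3(BJ)/def2-SVP and electronic energy are common to the four reaction energies. Taken in the gas phase, the reaction energy is -24.4 kcal/mol in the trifluoroacetyl member's case and -28.3 kcal/mol in the methyl member's: a difference of 3.9 kcal/mol, and the methyl member lies lower. The trifluoroacetyl member has a reaction energy of -25.8 kcal/mol in a conductor-like polarizable continuum model of acetonitrile, the methyl member one of -30.7 kcal/mol; the two differ by 4.9 kcal/mol, with the methyl member the lower. On paper, the methyl member's reaction forwards and the trifluoroacetyl member's backwards add up to an exchange, whose energy is the methyl member's reaction energy less the trifluoroacetyl member's. The step from the gas phase to the conductor-like model of acetonitrile changes the reaction energy of the trifluoroacetyl member by -1.4 kcal/mol and that of the methyl member by -2.4 kcal/mol; the difference reads -3.9 kcal/mol in the gas phase and -4.9 kcal/mol in the conductor-like model of acetonitrile and so changes by 1.0 kcal/mol. In this class, where 837 pairs of 758 reactions are counted, a pair's difference changes by a median of 0.5 kcal/mol, against 1.0 kcal/mol for a reaction energy alone, both as sizes; in eight pairs out of ten the change is 1.3 kcal/mol or less; 574 pairs can be ranked in the gas phase, and in the conductor-like model of acetonitrile the ranking is unchanged in 505, reversed in 8 and lost, as too close, in 61; this pair was itself counted for the class. If a further pair from the class is to be judged, carry the difference in the gas phase over unchanged; eight times out of ten the difference in the conductor-like model of acetonitrile lies within 1.3 kcal/mol of that; of the 574 ranked pairs the ranking survives in 505; a difference changes by 0.5 kcal/mol in the median, a reaction energy on its own shifts by 1.0 kcal/mol: at least twice as much; whether the continuum model is right in itself, these counts do not say. For this pair the rule is off by 1.0 kcal/mol, a miss within the 1.3 kcal/mol that covers eight pairs in ten; the methyl member stays the lower member, in the gas phase and in the conductor-like model of acetonitrile.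

How often such an estimate holds was counted on some computed cases of the class; for further cases it may hold less often.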